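Take the reaction as drawn and read off what sits at the reacting atoms: `C[C:5](=[O:4])[C:9](C1CCCC1)=[C:8]=[O:2].C[CH:10]=[O:6]>>C[C:5]1=[C:9](C2CCCC2)[C:8](=[O:2])[O:6][C@@H:10](C)[O:4]1`. What does C5 carry? A methyl group and the oxygen O4, as a ketone carbonyl, and its third neighbour is C9. And C9? It bears a cyclopentyl group, is singly bonded to C5 and is doubly bonded to C8. C9 is thus the carbon between the ketone carbon C5 and the ketene carbon C8. C8 carries nothing beyond C9 and O2, with a double bond on each side of it, so C9, C8 and O2 make up the ketene unit. The other molecule is the aldehyde `C[CH:10]=[O:6]`: C10 bears one hydrogen and one methyl group and is doubly bonded to O6.

The step drawn here, read from left to right, is a [4+2] cycloaddition of an alpha-oxoketene with a carbonyl compound to a 1,3-dioxin-4-one.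

Which atoms of the oxoketene take part? O4, C5, C9 and C8, four in a chain; the aldehyde brings C10 and O6. What happens to them? Two bonds form. O4-C10 forms between the ketone oxygen and the aldehyde carbon, and C8-O6 forms between the ketene carbon and the aldehyde oxygen. No bond breaks as drawn; the remaining changes are changes of order. C10-O6 drops to a single bond. O4-C5 drops to a single bond too, and C9-C8 drops to a single bond as well. C5-C9 rises to a double bond.

Now walk round the product, `C[C:5]1=[C:9](C2CCCC2)[C:8](=[O:2])[O:6][C@@H:10](C)[O:4]1`. You meet C5, C9, C8, O6, C10 and O4, and O4 is bonded back to C5: a ring of six atoms. The methyl group stays on C5 and the cyclopentyl group stays on C9, one on each end of the new ring double bond. O2 stays on C8 as a carbonyl oxygen. C10 keeps its hydrogen and its methyl group, and it now stands between the two ring oxygens, drawn with a defined configuration.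

The calculation followed the path from the saddle point down to both ends, to the complex of the two molecules on one side and to the product on the other. How far have the two new bonds come at that saddle point, and where does this step stand among its like?

How far a bond has come means the share that it has made of its change in Wiberg bond order between the path's two ends; energies are electronic, at B3LYP-D3(BJ)/def2-SVP, in the gas phase, counted from the complex of the two partners. 8.1 kcal/mol is the barrier, -29.1 kcal/mol the reaction energy. The saddle point in numbers: O4-C10 2.23 Å (bond order 0.14) and C8-O6 2.08 Å (bond order 0.22). The 91 steps of its class, computed alike, have a median of 24% for how far the two forming bonds have come at the saddle point, and eight of ten lie between 21% and 31%; here it is 18% on the mean: this step lies under the lower end of that span. Cut in two at their median reaction energy, -23.1 kcal/mol, these steps part so: the more downhill half has its saddle points at a median of 23%, the other half at 27%: in this class the bonds have come less far at the saddle points of the more downhill steps; this step is of the more downhill half. Three classes computed alike, in the order of their median reaction energies, each with that median and with the median of how far the bonds have come at its saddle points: an uncatalysed four-centre hydrosilylation of a carbonyl group, 32 steps: -36.1 kcal/mol, 42%; this step's class, 91 steps: -23.1 kcal/mol, 24%; a Chugaev elimination, 61 steps: +3.3 kcal/mol, 45%. On a next step of this step's class allow for 7 points to either side of the class's median: eight of ten or more of its steps lie within that; less far the more downhill that next step is.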